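`[N-:2]=[N+:9]=[O:3].C[C:6](CC#N)=[CH2:4]`

Note to self: the bonds change in a ring of five reacting atoms at the saddle point, O3, N9, N2, C4 and C6, in this reaction: `[N-:2]=[N+:9]=[O:3].C[C:6](CC#N)=[CH2:4]>>C[C@@:6]1(CC#N)[O:3][N:9]=[N:2][CH2:4]1`. The step drawn here, read from left to right, is a 1,3-dipolar cycloaddition of nitrous oxide to an alkene. Nitrous oxide, `[N-:2]=[N+:9]=[O:3]`, is a chain of three atoms, N2, N9 and O3, drawn with a formal minus on the terminal N2 and a formal plus on the middle N9. The alkene, `C[C:6](CC#N)=[CH2:4]`, has its double bond between C4 and C6. C4 is a terminal methylene end; C6 bears a methyl group and a cyanomethyl group. O3-C6 forms at the substituted carbon, and N2-C4 forms at the methylene end. C6-C4 drops to a single bond, and so does O3-N9. New in the product, `C[C@:6]1(CC#N)[CH2:4][N:2]=[N:9][O:3]1`, is a five-membered ring of one oxygen, two nitrogens and two carbons, with no formal charges left; C6 now bears O3 beside its methyl and cyanomethyl groups, and C4 bears N2. In this class two molecules meet at the saddle point; level, geometries and harmonic frequencies: B3LYP-D3(BJ)/def2-SVP; ideal gases, 298.15 K, 1 atm each; barriers count from the separated molecules. A Gibbs free energy of activation adds to the electronic barrier the changes in zero-point energy, thermal enthalpy and, times minus the temperature, entropy. In electronic energy the barrier is 23.2 kcal/mol, in free energy 35.0 kcal/mol: this step's correction comes to +11.8 kcal/mol. Two molecules become one unit at the saddle point, so free motion turns into vibration: the entropy term alone comes to +11.7 kcal/mol. In the 284 steps counted for this class the median correction is +12.1 kcal/mol, four in five from +11.7 kcal/mol to +12.7 kcal/mol; this step's correction lies inside that range. An estimate for a further step of the class: its electronic barrier and 12.1 kcal/mol on top, give or take 0.6 kcal/mol; at least four counted steps in five bear that out. The rule's answer for this step is 35.3 kcal/mol, the calculated barrier 35.0 kcal/mol; they part by 0.3 kcal/mol: inside the margin.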